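`C[CH:9]=[N+:6]=[N-:7].CC(=O)N=[C:3]=[S:5]`

Which of the two new bonds in this ring closure gets going first?

Does C9 reach C3 while N7 still stands apart from S5, or do both ends of the diazo unit arrive in step? Start with what is drawn: `C[CH:9]=[N+:6]=[N-:7].CC(=O)N=[C:3]=[S:5]>>CC(=O)/N=[C:3]1\[C@@H:9](C)[N:6]=[N:7][S:5]1`.

As drawn, from left to right, this step is a 1,3-dipolar cycloaddition of a diazo compound to an isothiocyanate.

Partner A is `C[CH:9]=[N+:6]=[N-:7]`, which bears N6, N7 and C9, and partner B is `CC(=O)N=[C:3]=[S:5]`, which bears C3 and S5.

In partner A, C9 carries a methyl group and a hydrogen and is double-bonded to N6, and N6 is double-bonded to the terminal N7, with a formal positive charge on N6 and a formal negative charge on N7. In partner B, C3 is the central carbon: it is double-bonded to S5 and to a nitrogen that bears the acetyl group. The product holds a five-membered ring. Reading the labels round it, C3 is joined to C9, C9 to N6, N6 to N7, N7 to S5 and S5 back to C3. Two bonds form, C9-C3 and N7-S5. C9-N6 drops to a single bond, and C3-S5 drops to a single bond. The nitrogen with the acetyl group stays outside the ring, double-bonded to C3.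

Questions stand open. Does an intermediate lie between the two sides? How far has each new bond come at the saddle point? Which partner supplies the electrons?

As for an intermediate, the path runs in one stage. The saddle point shows C9-C3 at 1.99 Å and N7-S5 at 2.85 Å at the transition state. Those atom pairs end the path with a C9-C3 distance of 1.54 Å at the product end of the path and an N7-S5 distance of 1.86 Å.

Following each bond's progress needs a scale: charges are IAO charges and bond orders are Wiberg bond orders in the IAO basis, at B3LYP-D3(BJ)/def2-SVP. On that scale, C9-C3 stands at 49% of its change in bond order at the transition state, and N7-S5 stands at 16% of its change in bond order. Along the path N7-S5 lags behind C9-C3. The two bonds that end as single bonds are caught at C9-N6 with a bond order of 1.20 at the transition state and C3-S5 with a bond order of 1.68. The calculation assigns the step a synchronicity of 0.50 at the transition state, and the transition state is early.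

Now the electrons. Partner A has given up 0.36 e of charge at the transition state, and partner B has taken up 0.36 e of charge at the transition state. The sulfur atom of partner B carries 0.07 e on S5 at the reactant end of the path and -0.07 e on S5 at the transition state.

How high is the climb over this saddle point? For the energies, here the level is ωB97M-V/def2-TZVP//B3LYP-D3(BJ)/def2-SVP in the gas phase, energies are told in electronic energy and a barrier is measured from the separated molecules, save where something else is named. The calculation gives a barrier of 8.3 kcal/mol at ωB97M-V/def2-TZVP//B3LYP-D3(BJ)/def2-SVP in the gas phase, in electronic energy, above the separated molecules.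

What does bending each partner into shape cost? The electronic distortion energy of partner B at B3LYP-D3(BJ)/def2-SVP in the gas phase, 21.8 kcal/mol, is larger than that of partner A, 10.0 kcal/mol. Set against the contact between the partners, the 10.0 kcal/mol of electronic energy to distort partner A, the 21.8 kcal/mol of electronic energy to distort partner B and the electronic interaction energy of -26.3 kcal/mol between them add up to the barrier of 5.5 kcal/mol in electronic energy above the separated molecules at B3LYP-D3(BJ)/def2-SVP in the gas phase.

Where does the step end? The calculation places its close at a -21.4 kcal/mol reaction energy at ωB97M-V/def2-TZVP//B3LYP-D3(BJ)/def2-SVP in the gas phase, in electronic energy, between the separate, relaxed molecules of the two sides.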